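Begin at the trifluoromethyl group of `[O:4]=[C:3]([C@H]1CCc2ccccc2[NH:1]1)[NH:6][c:2]1c(C(F)(F)F)cccc1`, compound P, and walk along the benzene ring that carries it: the ring atom beside that group is C2, and C2 holds N6. OrbMol v2 (a neural network potential) gave both energies and geometries. From N6 you step to the carbonyl carbon C3, which bears O4 and a ring carbon; that ring carbon is bonded to N1, an amine nitrogen in a saturated ring fused to a second benzene ring. Now take `Nc1c(c(ccn1)Oc1c(F)cc(N2CCC[C@@H:12]([C:9](=[O:8])[NH:7][c:13]3ccc(cc3)C)S2(=[O:10])=O)cc1)Cl`, compound Q, and start at its methyl group: straight across the benzene ring lies C13, and C13 holds N7. From N7 you reach the carbonyl carbon C9, which bears O8 and C12, and C12 is bonded to a ring sulfur carrying O10. What do the two share at the moving part? The step, each time, is a rotation about the bond from carbon to nitrogen of an N-aryl amide. Each nitrogen carries a hydrogen and an aryl ring, and each carbonyl carbon carries a ring carbon. The neighbours differ: the aryl ring on N6 has its trifluoromethyl group beside the attachment, while the ring on N7 has its methyl group opposite. The ring carbon on C3 leads to N1, and C12 leads to the sulfur of O10. Pick out the partner to follow for each amide hydrogen: N1 for H6, O10 for H7. Gas-phase electronic energy is meant, measured from the starting minimum. The computation shows a 16.0 kcal/mol barrier for compound P. Each barrier comes from one starting conformer only. What happens around the axis on that path? The side of O4 of compound P is held by C2 before the turn and by H6 after the turn. C3-N6 of compound P reads 1.44 Å at the saddle, against 1.36 Å before the turn and 1.37 Å after the turn. Before the turn the contact H6···N1 of compound P is 2.1 Å, at the saddle point 3.2 Å, after the turn 3.9 Å. N6-C2 of compound P turns as well on the way. Counted from the start, the final form of compound P is 5.3 kcal/mol higher. OrbMol v2 imitates ωB97M-V/def2-TZVPD. And compound Q? Its path crosses a saddle point 24.6 kcal/mol above the start for compound Q. C13 and H7 of compound Q trade places: C13 is on the side of O8 before the turn, H7 after the turn. C9-N7 of compound Q reads 1.43 Å in the transition structure, against 1.35 Å before the turn and 1.36 Å after the turn. The distance H7···O10 of compound Q goes from 2.0 Å before the turn to 2.8 Å at the saddle point and to 4.0 Å after the turn. A turn about C13-N7 of compound Q comes with the motion. C9-C12 of compound Q turns as well on the way. Counted from the start, the final form of compound Q is 8.0 kcal/mol higher. One transition state was located per molecule, and others may exist. How do the two barriers compare? From compound P to compound Q the barrier goes up by 8.6 kcal/mol. Take that figure as a whole, with both drawings in front of you. The molecules differ in more than the groups beside the axis.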